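`[CH2:1]=[N+:4]=[N-:5].C[C:7]#[C:6]Cc1ccccc1`

The ring in which the bonds change has five atoms: C1, N4 and N5 of the diazo compound `[CH2:1]=[N+:4]=[N-:5]`, and C6 and C7 of the alkyne `C[C:7]#[C:6]Cc1ccccc1`. The whole step as drawn is `[CH2:1]=[N+:4]=[N-:5].C[C:7]#[C:6]Cc1ccccc1>>C[C:7]1=[C:6](Cc2ccccc2)[CH2:1][N:4]=[N:5]1`. The step drawn here, read from left to right, is a 1,3-dipolar cycloaddition of a diazo compound to an alkyne.

Take the left side atom by atom. C1 is the methylene end of the diazo compound and carries two hydrogens. N4 is the central nitrogen, with the formal positive charge, and N5 is the terminal nitrogen, with the formal negative charge. In the alkyne, C6 and C7 are joined by the triple bond; C7 bears the methyl group, and C6 bears the benzyl group.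

On the right, these atoms stand in one ring, closed by two new bonds. C1-C6 forms, joining the carbon end of the diazo compound to the alkyne carbon with the benzyl group. N5-C7 forms, joining the terminal nitrogen to the alkyne carbon with the methyl group. C1-N4, drawn double on the left, drops to a single bond. C6-C7, drawn triple on the left, is drawn double in the ring. The formal charges on N4 and N5 are absent from the drawn product.

The drawing leaves open how high the path goes and where along it the transition state stands. Two conventions apply from here on. For the energies, unless something else is named, an energy here is an electronic energy at B3LYP-D3(BJ)/def2-SVP in the gas phase and a barrier is counted from the complex of the two partners. For the bonds, bond orders are Wiberg bond orders in the IAO basis.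

The atoms to look at are C1 and C6, and N5 and C7. Once 24% of the stretch of the path in which the bonds change lies behind, the electronic energy at B3LYP-D3(BJ)/def2-SVP in the gas phase has come to 20.5 kcal/mol above the complex of the two partners; C1-C6 measures 2.32 Å (bond order 0.23), N5-C7 measures 2.41 Å (0.18).

Where does the transition state lie? The transition state is reached at 30% of the stretch of the path in which the bonds change. Judged by how far the bond changes have come at the transition state, 26% on average (under 40% early, over 60% late), the transition state is early; the per cent of the stretch says where it lies on the way, which is another measure.

How high does the path stand at that transition state? The calculation gives a barrier that comes to 21.1 kcal/mol above the complex of the two partners, in electronic energy at B3LYP-D3(BJ)/def2-SVP in the gas phase, alongside a barrier that comes to 23.1 kcal/mol above the complex of the two partners, in electronic energy at ωB97M-V/def2-TZVP//B3LYP-D3(BJ)/def2-SVP in the gas phase. The path has a single stage.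

What do C1-C6 and N5-C7 measure at a point beyond the transition state? Once 76% of the stretch of the path in which the bonds change lies behind, the electronic energy at B3LYP-D3(BJ)/def2-SVP in the gas phase has come to 14.7 kcal/mol below the complex of the two partners; C1-C6 measures 1.65 Å (bond order 0.91), N5-C7 measures 1.89 Å (0.76).

Even so, the point at 76% of that stretch is not the path's end: its energy stands 33.3 kcal/mol above the minimum at the product end of the path. The step as drawn comes with a -48.0 kcal/mol reaction energy between the minima at the two ends of the path, in electronic energy at B3LYP-D3(BJ)/def2-SVP in the gas phase.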